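Where does the saddle point of this step lie between its two ends? I write the step down and work from there: `C[N+:1](=[CH2:3])[C-:4](C(=O)C(F)(F)F)[C:7](C(F)(F)F)=[O:2]>>C[N:1]1[CH2:3][O:2][C:7](C(F)(F)F)=[C:4]1C(=O)C(F)(F)F`.

I read the left side first. N1 carries a methyl group and a double bond to the methylene end C3, and it bears the formal plus charge. C4 is bonded to N1 and bears the formal minus charge. C4 also holds a trifluoroacetyl group that takes no part in the change, and it is bonded to C7. C7 carries a trifluoromethyl group and a double bond to O2.

Now the right side. The product holds a five-membered ring. One new bond closes it: C3-O2 forms. N1-C3 drops to a single bond. C7-O2 drops to a single bond. C4-C7 rises to a double bond. The formal charges are gone. The step drawn here, read from left to right, is a ring closure of an acyl azomethine ylide to a 4-oxazoline.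

Three questions stand open. How far has the new bond come at the saddle point? What happens to the charge on the two atoms that meet? How high is the pass?

I start with the distance. The optimised saddle point has C3-O2 measuring 1.99 Å at the transition state, and the ring ends with C3-O2 measuring 1.47 Å at the product end of the path.

Distance alone is one measure, and I want a second. The bond orders are of Wiberg's kind, in the IAO basis and the charges are IAO charges, at B3LYP-D3(BJ)/def2-SVP. For the new bond I read a bond order of 0.38 for C3-O2 at the transition state. C3-O2 has made 37% of its change in bond order. The bonds around the ring stand at a bond order of 1.36 for C4-C7, a bond order of 1.44 for N1-C3 and a bond order of 1.48 for C7-O2.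

Next, the charges. Which way do they go as the two atoms meet? O2 starts with -0.44 e on O2 at the reactant end of the path and comes to -0.39 e on O2 at the transition state. C3 starts with -0.06 e on C3 at the reactant end of the path and comes to 0.01 e on C3 at the transition state.

That settles my opening question. The transition state is early. Does anything on the path pause between the two ends? The path runs in one stage.

Now the height of the pass. What follows is free energy (harmonic, 1 M) at ωB97M-V/def2-TZVP on geometries from B3LYP-D3(BJ)/def2-SVP in the gas phase wherever nothing else is named, with each barrier counted from the reactant at its lowest located minimum. The calculation gives a 2.4 kcal/mol barrier in free energy (harmonic, 1 M) above the reactant at its lowest located minimum at ωB97M-V/def2-TZVP//B3LYP-D3(BJ)/def2-SVP in the gas phase.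

What does a surrounding medium do to that pass? Going from the gas phase to the SMD (solvation model based on density) continuum model of acetonitrile at B3LYP-D3(BJ)/def2-SVP, in electronic energy, raises the barrier, counted from the reactant at its lowest located minimum, by 3.6 kcal/mol.

One question is left: where does the step end? Back in the gas phase, the closed ring stands at a reaction energy in free energy (harmonic, 1 M) between the separate, relaxed molecules of the two sides at ωB97M-V/def2-TZVP//B3LYP-D3(BJ)/def2-SVP in the gas phase that comes to -9.3 kcal/mol.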